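In `[CH:1]#[N+:7][S-:6].CO[C:8]#[CH:3]>>CO[c:8]1[cH:1][n:7][s:6][cH:3]1`, a methoxy group sits on C8, and C1 and C3 each carry one hydrogen. As drawn, from left to right, this step is a 1,3-dipolar cycloaddition of a nitrile sulfide to an alkyne.

Take the nitrile sulfide, `[CH:1]#[N+:7][S-:6]`, as a chain of three atoms: C1, then N7, then S6. C1 carries its hydrogen and is joined to N7 by a triple bond, and N7 is joined to S6 by a single bond. As drawn, N7 has a formal positive charge and S6 a formal negative charge, so the two charges sit on neighbouring atoms. The two ends of the chain, C1 and S6, are the atoms that take up new bonds.

The alkyne, `[CH:3]#[C:8]OC`, has its triple bond between C8 and C3. C8 bears the oxygen of the methoxy group, so an oxygen stands directly on a reacting atom, and the methyl group sits on that oxygen. C3 is the terminal alkyne carbon and bears its hydrogen.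

Two bonds form. C1-C8 joins the carbon end of the nitrile sulfide to the alkyne carbon that bears the methoxy group, and S6-C3 joins the sulfur end to the alkyne carbon that bears the hydrogen. C1-N7 is drawn as a triple bond on the left and as a ring bond on the right, and C8-C3 is drawn the same way. Nothing leaves as a by-product.

What is new in `CO[c:8]1[cH:1][n:7][s:6][cH:3]1` is a five-membered ring running C1, N7, S6, C3, C8, closed by the two new bonds, with the formal charges gone.

Both barriers count from the separated molecules, at B3LYP-D3(BJ)/def2-SVP in the gas phase, with geometries and harmonic frequencies of that level; in this class two molecules meet at the saddle point. The energy that vibrations keep at absolute zero, the zero-point energy, differs between starting point and saddle point: that difference is added. In electronic energy 6.5 kcal/mol, with zero-point energy 7.2 kcal/mol: this reaction's correction comes to +0.7 kcal/mol. Over 337 counted reactions of the class: a median of +0.5 kcal/mol, +0.3 kcal/mol to +0.8 kcal/mol for four in five. A margin of 0.3 kcal/mol around the electronic barrier plus 0.5 kcal/mol took in at least four in five of these reactions: keep it for a further reaction. For this reaction the sum is 7.0 kcal/mol, the computed barrier 7.2 kcal/mol: a gap of 0.2 kcal/mol, inside the margin.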